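`CC(=O)[C:8]#[N+:3][O-:5].O=C/[CH:2]=[CH:7]/c1ccco1`

An acetyl group sits on C8, an aldehyde group on C2 and a furan ring on C7 in `CC(=O)[C:8]#[N+:3][O-:5].O=C/[CH:2]=[CH:7]/c1ccco1>>CC(=O)[C:8]1=[N:3][O:5][C@@H:7](c2ccco2)[C@@H:2]1C=O`. As drawn, from left to right, this step is a 1,3-dipolar cycloaddition of a nitrile oxide to an alkene. Two molecules stand on the left. One is a short chain: a methyl ketone whose carbonyl carbon is joined to C8, with C8 triple-bonded to N3 and N3 singly bonded to O5. N3 carries a formal plus charge and O5 a formal minus charge. The other is an unsaturated aldehyde: the aldehyde carbon is joined to C2, C2 is double-bonded to C7, and C7 is joined to the furan ring at the ring carbon next to the furan oxygen. C2 and C7 each carry one hydrogen, and the aldehyde group and the furan ring stand trans across the double bond. One molecule stands on the right, with a five-membered ring that runs C8, N3, O5, C7, C2 and back to C8. Two bonds are new: C8-C2 links the acetyl-bearing carbon to the aldehyde-bearing carbon, and O5-C7 links the oxygen to the furan-bearing carbon. The C2-C7 double bond drops to a single bond, and the C8-N3 triple bond is a double bond on the product side, the one double bond of the ring. The formal charges on N3 and O5 are gone. C2 and C7 are stereocentres in the product, each drawn with a defined configuration. Both levels are run on one set of geometries, from B3LYP-D3(BJ)/def2-SVP; by reaction energy is meant the difference between the separate, relaxed molecules of the two sides; the energies are electronic, in the gas phase. For this step the calculation gives a reaction energy of -37.5 kcal/mol at B3LYP-D3(BJ)/def2-SVP and of -32.3 kcal/mol at B3LYP-D3(BJ)/def2-TZVP: a shift of +5.2 kcal/mol. For this class (1,539 counted steps), the same change of level shifts the reaction energy by +4.4 kcal/mol in the median, by +3.3 kcal/mol to +5.6 kcal/mol in eight of ten; among those counted, this step lies inside that span. With a further step of this class in hand, the class's rule gives that step's reaction energy at B3LYP-D3(BJ)/def2-TZVP as the one at B3LYP-D3(BJ)/def2-SVP plus 4.4 kcal/mol; 1.2 kcal/mol is the margin, as far as that span reaches from the median; that margin is on the change of level alone. Applied to this step, the rule turns -37.5 kcal/mol into -33.1 kcal/mol (plus 4.4 kcal/mol), against -32.3 kcal/mol at B3LYP-D3(BJ)/def2-TZVP, 0.8 kcal/mol away, inside the margin. With the geometries unchanged, a better level, ωB97M-V/def2-TZVP, gives this step a reaction energy of -46.7 kcal/mol.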